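A: The step as drawn is `[O:8]=[CH:2][C@H](CC(C)C)NC([C@H](C(C)C)NS(C)(=O)=O)=O.[C@H]1(CCC[N:5]1/[CH:1]=[CH:7]\C)[C:4]([OH:3])=O>>C1CC[C@@H]([C:4](=O)[O-:3])/[N+:5]1=[CH:1]\[C@H:7]([C@@H:2]([C@H](CC(C)C)NC(=O)[C@H](C(C)C)NS(C)(=O)=O)[OH:8])C`. C2-C7 forms, O8-H3 forms, and H3-O3 breaks.

B: And the bonds around those?

A: C1-C7 falls to a single bond, N5-C1 rises to a double bond, and C2-O8 becomes single. H3 sits on O3 in the reactant and on O8 in the product. The product carries a formal plus charge on N5 and a formal minus charge on O3. The step is an addition of a proline enamine to an aldehyde.

B: So what is "the barrier" of this saddle point? Is it one number? How far does it move with the kind of energy, and how far with the zero of the count?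

A: Take one convention for the energies: numbers mean gas-phase electronic energy, measured from the separate molecules, save where noted. Both geometries and energies were produced by the neural network potential OrbMol v2. In the calculation the saddle point has a barrier of 4.1 kcal/mol above the separated molecules, in electronic energy. The barrier rests on one initial conformer.

B: And beyond the bare electronic energy?

A: The calculation goes on to free energy, where the barrier counted from the separate molecules climbs by 17.2 kcal/mol as free energy (1 atm, 298 K, low modes treated after Grimme) replaces electronic energy. The saddle point then has a barrier of 21.3 kcal/mol above the isolated molecules, in free energy.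

B: What does the treatment of low modes do?

A: Each vibration's entropy is placed between that of a harmonic oscillator and that of a free rotor, the softer the vibration the closer to the rotor, while zero-point energy and enthalpy stay harmonic.

B: Is there a second zero for the count?

A: There is. Counted that way, the saddle point has a barrier of 14.7 kcal/mol above the two partners' complex, in electronic energy. Set side by side, counting from the complex of both partners instead of the separated molecules puts 10.6 kcal/mol on the electronic barrier. The free-energy figure on that zero is a barrier of 17.0 kcal/mol above the two partners' complex, in free energy.

B: And the product side?

A: This step has a 0.4 kcal/mol reaction energy from the first minimum to the last (from the complex, not from the separated molecules), in electronic energy. The potential stands in for ωB97M-V/def2-TZVPD. The energy of the saddle point was lowered by three tenths of a kcal/mol, a correction fitted to DFT on like steps.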